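How high is the barrier of this step, and how far does that number differ from one level of theory to another?

Let us begin with the drawing: `C[NH:1][N:6]=[O:7].N[CH2:8][CH2:2][OH:4]>>[O:4]=[CH2:2].C[NH:1][N@@H+:6]([O-:7])[CH2:8]N`. In `C[NH:1][N:6]=[O:7]` a methyl group stands on N1, N1 is bonded to N6, and N6 carries a double bond to O7. In `N[CH2:8][CH2:2][OH:4]` the chain runs from an amino group on C8 through C2 to O4, and O4 carries the hydrogen H4. The amino group thus stands on one reacting carbon, and the hydroxyl group stands on the other.

Now compare the two sides. Two bonds form, H4-N6 and C8-N6, and two break, O4-H4 and C2-C8. C2-O4 rises to a double bond, which gives `[CH2:2]=[O:4]`. N6-O7 drops to a single bond, and in `C[NH:1][N@@H+:6]([O-:7])[CH2:8]N` O7 bears a negative charge and N6 a positive one. That product keeps the amino group on C8, and N6 holds N1, the former H4, O7 and C8. All of these changes belong to the same step. At its saddle point, five of the seven named atoms form a ring, and a bond that changes lies outside it.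

The saddle point and the minima on both sides were optimised at B3LYP-D3(BJ)/def2-SVP. Each further level is a single-point energy on those structures. How high is the barrier at the level of the structures? What does each further level give? And how large is each shift against the level of the structures?

The level is B3LYP-D3(BJ)/def2-SVP in the gas phase and the energies are given in electronic energy, unless something else is named; a barrier is counted from the separated molecules. Starting with the level of the structures, the calculation gives a barrier of 63.9 kcal/mol in electronic energy above the separated molecules at B3LYP-D3(BJ)/def2-SVP in the gas phase. Staying with the same basis set, the next level on those geometries brings a barrier of 69.6 kcal/mol in electronic energy above the separated molecules at B3LYP/def2-SVP//B3LYP-D3(BJ)/def2-SVP in the gas phase. The two remaining levels share a second basis set. One of them returns a barrier of 81.6 kcal/mol in electronic energy above the separated molecules at M06-2X/def2-TZVP//B3LYP-D3(BJ)/def2-SVP in the gas phase. The other returns a barrier of 81.4 kcal/mol in electronic energy above the separated molecules at ωB97M-V/def2-TZVP//B3LYP-D3(BJ)/def2-SVP in the gas phase.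

The energy between the two sides comes next, taken in the same sequence. The level of the structures has a reaction energy of 35.2 kcal/mol in electronic energy between the separate, relaxed molecules of the two sides at B3LYP-D3(BJ)/def2-SVP in the gas phase. On the same basis set, the next level on those geometries yields a reaction energy of 36.7 kcal/mol in electronic energy between the separate, relaxed molecules of the two sides at B3LYP/def2-SVP//B3LYP-D3(BJ)/def2-SVP in the gas phase. The second basis set brings a reaction energy of 33.3 kcal/mol in electronic energy between the separate, relaxed molecules of the two sides at M06-2X/def2-TZVP//B3LYP-D3(BJ)/def2-SVP in the gas phase. Its other level returns a reaction energy of 33.9 kcal/mol in electronic energy between the separate, relaxed molecules of the two sides at ωB97M-V/def2-TZVP//B3LYP-D3(BJ)/def2-SVP in the gas phase.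

Now for the shifts in the barrier, again in the same sequence of levels. In electronic energy in the gas phase, the change from B3LYP-D3(BJ)/def2-SVP to B3LYP/def2-SVP//B3LYP-D3(BJ)/def2-SVP raises the barrier, counted from the separated molecules, by 5.7 kcal/mol. On the second basis set, in electronic energy in the gas phase, the change from B3LYP-D3(BJ)/def2-SVP to M06-2X/def2-TZVP//B3LYP-D3(BJ)/def2-SVP raises the barrier, counted from the separated molecules, by 17.7 kcal/mol. And on that basis set again, in electronic energy in the gas phase, the change from B3LYP-D3(BJ)/def2-SVP to ωB97M-V/def2-TZVP//B3LYP-D3(BJ)/def2-SVP raises the barrier, counted from the separated molecules, by 17.5 kcal/mol.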